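Two bonds have to be made in `CC(C)/[CH:5]=[N+:3]1/CCC(=O)[N-:4]1.[CH2:1]=[O:7]>>CC(C)[C@H:5]1[N:3]2CCC(=O)[N:4]2[CH2:1][O:7]1`: C5-O7 and N4-C1. C5-N3 drops to a single bond, and O7-C1 drops to a single bond as well. Let us take the left partner, `CC(C)/[CH:5]=[N+:3]1/CCC(=O)[N-:4]1`, slowly and atom by atom. C5 carries an isopropyl group and one hydrogen, and it is double-bonded to N3. N3 bears the formal plus charge and is bonded directly to N4, which bears the formal minus charge. N4 is also bonded to a carbonyl carbon, and two methylene groups lead from that carbon back to N3. That ring has five members. The right partner, `[CH2:1]=[O:7]`, is formaldehyde: C1 carries two hydrogens and is double-bonded to O7. So the two ends of the left partner each have to reach one end of the right partner: C5 reaches O7, and N4 reaches C1. On the right of the arrow stands `CC(C)[C@@H:5]1[O:7][CH2:1][N:4]2C(=O)CC[N:3]12`, with two five-membered rings that share the nitrogen-nitrogen bond. The isopropyl group stays on C5, the carbonyl group stays beside N4, and O7 and C1 are now ring members.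

The step drawn here, read from left to right, is a 1,3-dipolar cycloaddition of an azomethine imine to a carbonyl group.

Two things are open for us: where the transition state lies on the path, and how high it stands. Before any height goes on the board, we fix our terms. The level is B3LYP-D3(BJ)/def2-SVP in the gas phase, the energies are given in electronic energy and a barrier is counted from the complex of the two partners, unless something else is named. The bond orders are of Wiberg's kind, in the IAO basis and the charges are IAO charges.

We start at the reactant end and look at two pairs of atoms, C5 with O7 and N4 with C1. 4% of the way along the stretch of the path in which the bonds change, the electronic energy at B3LYP-D3(BJ)/def2-SVP in the gas phase lies 2.3 kcal/mol above the complex of the two partners; C5-O7 measures 2.58 Å (bond order 0.05), N4-C1 measures 2.36 Å (0.15).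

Where does the transition state lie? 52% of the stretch of the path in which the bonds change lies before the transition state.

And how high does it stand? The climb comes out as a 10.5 kcal/mol barrier in electronic energy above the complex of the two partners at B3LYP-D3(BJ)/def2-SVP in the gas phase. Beside it we write a 9.8 kcal/mol barrier in electronic energy above the complex of the two partners at ωB97M-V/def2-TZVP//B3LYP-D3(BJ)/def2-SVP in the gas phase.

How far have the bond changes come at that saddle point? Judged by how far the bond changes have come at the transition state, 40% on average (under 40% early, over 60% late), the transition state is central; the per cent of the stretch says where it lies on the way, which is another measure. Along the path the bonds change in one stage.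

Now we look at C5 and O7, and at N4 and C1, once more, on the other side of the saddle point. 98% of the way along the stretch of the path in which the bonds change, the electronic energy at B3LYP-D3(BJ)/def2-SVP in the gas phase lies 11.6 kcal/mol below the complex of the two partners; C5-O7 measures 1.46 Å (bond order 0.89), N4-C1 measures 1.51 Å (0.92). The path goes on beyond the point at 98% of that stretch: the energy there is still 6.1 kcal/mol above the minimum at the product end of the path. The step has a -17.7 kcal/mol reaction energy in electronic energy between the minima at the two ends of the path at B3LYP-D3(BJ)/def2-SVP in the gas phase.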